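The question: how high is the barrier of the step drawn below, and how long are the two forming bonds at its transition state?

The drawn reaction is `O=C(C1CC1)N(CC[OH:1])c1nc2ccc(Cl)cc2s1.CC(C)[C:8](=O)[n+:6]1ccc(N2CCCC2)cc1.C[C:7](=O)[O-:3]>>CC(C)[C:8](=O)[O:1]CCN(C(=O)C1CC1)c1nc2ccc(Cl)cc2s1.C[C:7](=O)[OH:3].c1c[n:6]ccc1N1CCCC1`. The substrate carries a cyclopropyl carbonyl group and a chlorobenzothiazole ring on its amide nitrogen, along with a two-carbon chain that has the hydroxyl group O1-H1 on its terminal carbon. In the isobutyryl pyrrolidinopyridinium, the acyl carbon C8 is bonded to the ring nitrogen N6, which bears the formal positive charge. A pyrrolidine ring stands on the ring carbon across from N6. The acetate has its formal negative charge on O3, bonded to C7. On the product side, O1 is bonded to C8 in an ester, the former H1 is bonded to O3, and N6 is a neutral ring nitrogen. O1-C8 and H1-O3 form, while C8-N6 and O1-H1 break. The change drawn is an acyl transfer from an acyl pyridinium ion to an alcohol, with a carboxylate taking the proton.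

The forecaster was given the structures, the bonds that change, the method and the questions, and no number. The forecaster reasoned that the reactants in the gas phase should lie as a tightly bound ion pair. It expected the Coulomb stabilisation of that pair to raise the barrier, since charge would have to be redistributed. The forecaster thought that the pyrrolidine ring would make the acylpyridinium less electrophilic. Against that, it reasoned that a strong electrophile and a built-in base would help. Acetate in the gas phase should be a strong base, so the forecaster expected the proton to move early. The highest point should resemble an alkoxide adding to the acyl carbon, with H1 closer to O3 than to O1. The H1-O3 distance should be only a little longer than a normal hydroxyl bond. The forming O1-C8 bond should stay clearly longer than a finished bond.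

The energies and structures come from the neural network potential OrbMol v2. The potential stands in for ωB97M-V/def2-TZVPD. The electronic energies were corrected by a small network trained on like steps at the potential's target DFT level. Barriers count from the minimum on the reactant side, as gas-phase electronic energy; in that minimum the molecules form a single complex.

The overall step comes with a -21.5 kcal/mol reaction energy from start to end of the path, with the products together as one complex. For the climb, the computation finds a barrier that comes to 11.2 kcal/mol. The blind forecast of 9.0 kcal/mol for the barrier came out 2.2 kcal/mol too low. Just one starting conformer and arrangement of the partners was followed.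

The breaking bonds come next. The reactants have C8-N6 of length 1.46 Å at the path's start and an O1-H1 distance of 1.00 Å at the path's start. The computed saddle point has C8-N6 of length 1.54 Å in the transition state and an O1-H1 distance of 1.18 Å in the transition state. GFN2-xTB provided the Wiberg bond orders. The two breaking bonds carry a bond order of 0.80 for C8-N6 in the transition structure and a bond order of 0.43 for O1-H1, and the acetate shows a bond order of 1.32 for C7-O3.

Now the bond to the acyl carbon. The finished ester carries O1-C8 at 1.37 Å at the product end. The forming bond shows O1-C8 at 1.81 Å in the transition structure and a bond order of 0.42 for O1-C8. The guess of 1.75 Å for O1-C8 turned out 0.06 Å too short.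

Last comes the bond that takes up the proton. The acid formed from the acetate has an H1-O3 separation of 0.98 Å at the product end of the path. The computed saddle point has an H1-O3 length of 1.24 Å in the transition structure and a bond order of 0.40 for H1-O3. The forecast of 1.10 Å for H1-O3 lay 0.14 Å too short. The guess that H1 would be closer to O3 than to O1 did not hold, as it lies slightly closer to O1 at the computed saddle point. The electronic energies include no zero-point energy, and a hydrogen moves in this step. The path ends with the pyridine off the carbon, and a shallow adduct in between cannot be ruled out at the reference level.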